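`C[C:7]#[N+:3][C-:1](c1ccc(C#N)cc1)[CH:9]=[CH2:6]>>C[C:7]1=[N:3][C:1](c2ccc(C#N)cc2)=[CH:9][CH2:6]1`

`CO[C-:1]([CH:9]=[CH2:6])[N+:3]#[C:7]C>>CO[C:1]1=[CH:9][CH2:6][C:7](C)=[N:3]1`

The two reactions drawn here belong to one class: read from left to right, each is a 1,5-electrocyclisation of a C-vinyl nitrile ylide.

The single change between the two structures lies on C1: the 4-cyanophenyl member carries there a benzene ring with a cyano group para to C1, and the methoxy member a methoxy group bound through its oxygen. The remaining atoms are the same in both reactions. Each reactant is an open chain of five atoms, C6, C9, C1, N3 and C7. C6 is the methylene end of a vinyl group whose other carbon, C9, is bonded to C1. C1 bears the formal negative charge and N3 the formal positive charge. N3 is joined to C7 by a triple bond, and C7 carries a methyl group. In both reactions one bond forms, C7-C6, between the two ends of the chain, and no bond breaks. C1-C9 rises to a double bond, and C9-C6 drops to a single bond. In each product a double bond joins C7 to N3. The changed group sits on the middle atom of the chain, an atom that gains no new neighbour, is one end of C1-C9, and stands two bonds from C6 and from C7. Each product is a neutral five-membered ring of one nitrogen and four carbons.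

The zero of both barriers is the reactant at its lowest located minimum; the level B3LYP-D3(BJ)/def2-SVP and the gas phase apply to every barrier here; at 1.0 kcal/mol or less a gap counts as too close to call; no structure is optimised anew for the other kind of energy: geometries and harmonic frequencies are those of B3LYP-D3(BJ)/def2-SVP; 298.15 K and 1 atm, ideal gas, are the conditions of the free energies. The barriers in electronic energy are 11.6 kcal/mol for the 4-cyanophenyl member and 10.1 kcal/mol for the methoxy member; between the two lies a gap of 1.5 kcal/mol, the methoxy member being the lower. The 4-cyanophenyl member's barrier stands at 12.2 kcal/mol and the methoxy member's at 11.1 kcal/mol in free energy; the gap is 1.1 kcal/mol, and the lower barrier is the methoxy member's. The 4-cyanophenyl member's barrier moves by +0.6 kcal/mol from electronic energy to free energy, the methoxy member's by +1.0 kcal/mol; taken as the methoxy member's barrier less the 4-cyanophenyl member's, the gap is -1.5 kcal/mol in electronic energy and -1.1 kcal/mol in free energy, a move of 0.4 kcal/mol. For the 117 pairs counted in this class, which 104 reactions make up, a barrier's move has a median size of 0.8 kcal/mol, a gap's move one of 0.4 kcal/mol, and eight of ten gaps move by no more than 1.2 kcal/mol; the order that is called in electronic energy, in 58 pairs, stands in free energy in 43, is turned round in 1 and is too close to call in 14; this pair is among those counted. As for a further pair of this class, the gap in free energy is estimated as the gap in electronic energy, plus or minus 1.2 kcal/mol in eight cases of ten; a single barrier is another matter: its median move, 0.8 kcal/mol, is at least twice the gap's, 0.4 kcal/mol; these numbers are on the change of the kind of energy alone, not on how true the harmonic treatment is. The gap of this pair moves by 0.4 kcal/mol, which lies within the 1.2 kcal/mol that covers eight cases of ten; the methoxy member has the lower barrier in electronic energy and in free energy alike: the order holds.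

How often such an estimate holds was counted on some computed cases of the class; for further cases it may hold less often.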